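`C=C[C:5]#[N+:7][O-:1].O=C/[CH:3]=[CH:2]/C(F)(F)F`

Two bonds have to be made: C5-C3 forms and O1-C2 forms. No bond is broken outright in the drawn structures. C5-N7 goes from the triple bond of `C=C[C:5]#[N+:7][O-:1]` to a double bond in the product, and C3-C2 drops to a single bond.

What do the two molecules bring to the step? In `C=C[C:5]#[N+:7][O-:1]` a vinyl group sits on C5, N7 carries the formal positive charge and O1 the formal negative one. In `O=C/[CH:3]=[CH:2]/C(F)(F)F` the aldehyde group stands on C3 and the trifluoromethyl group on C2. The oxygen end therefore meets the carbon with the trifluoromethyl group, and C5 meets the carbon with the aldehyde group. The product `C=C[C:5]1=[N:7][O:1][C@H:2](C(F)(F)F)[C@H:3]1C=O` keeps both groups on neighbouring ring carbons.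

What shape does the saddle point have? The reacting atoms O1, C2, C3, C5 and N7 form a ring of five atoms there, with the aldehyde's carbonyl group s-trans to the reacting double bond beside it. This structure and the minima on both sides were optimised at B3LYP-D3(BJ)/def2-SVP in the gas phase; every other level named below is a single point on those geometries.

How is an energy to be read in what comes next? The convention is this: unless something else is named, an energy here is an electronic energy at B3LYP-D3(BJ)/def2-SVP in the gas phase, and a barrier is counted from the separated molecules.

How far does the barrier of this one saddle point depend on the level named with it? The question is put to each of the other levels in turn, starting with the change of basis set alone.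

In the calculation, going from B3LYP-D3(BJ)/def2-SVP to B3LYP-D3(BJ)/6-31G(d)//B3LYP-D3(BJ)/def2-SVP, in electronic energy in the gas phase, lowers the barrier, counted from the separated molecules, by 1.4 kcal/mol.

What does the second level with the geometry's own basis set do? Here going from B3LYP-D3(BJ)/def2-SVP to PBE0-D3(BJ)/def2-SVP//B3LYP-D3(BJ)/def2-SVP, in electronic energy in the gas phase, moves the barrier, counted from the separated molecules, by 0.2 kcal/mol, which counts as about the same.

And the two remaining levels, each with another basis set as well? For one of them, going from B3LYP-D3(BJ)/def2-SVP to M06-2X/def2-TZVP//B3LYP-D3(BJ)/def2-SVP, in electronic energy in the gas phase, raises the barrier, counted from the separated molecules, by 7.1 kcal/mol. For the other, going from B3LYP-D3(BJ)/def2-SVP to ωB97X-D/6-311+G(d,p)//B3LYP-D3(BJ)/def2-SVP, in electronic energy in the gas phase, raises the barrier, counted from the separated molecules, by 5.7 kcal/mol.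

How high, then, is the barrier at each level? The geometry's own level yields a 4.8 kcal/mol barrier in electronic energy above the separated molecules at B3LYP-D3(BJ)/def2-SVP in the gas phase. With the other basis set the computed value is a 3.4 kcal/mol barrier in electronic energy above the separated molecules at B3LYP-D3(BJ)/6-31G(d)//B3LYP-D3(BJ)/def2-SVP in the gas phase. Next comes a 4.6 kcal/mol barrier in electronic energy above the separated molecules at PBE0-D3(BJ)/def2-SVP//B3LYP-D3(BJ)/def2-SVP in the gas phase. The single point that comes after it has an 11.9 kcal/mol barrier in electronic energy above the separated molecules at M06-2X/def2-TZVP//B3LYP-D3(BJ)/def2-SVP in the gas phase. The list closes with a 10.5 kcal/mol barrier in electronic energy above the separated molecules at ωB97X-D/6-311+G(d,p)//B3LYP-D3(BJ)/def2-SVP in the gas phase.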